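At the reactant end of the path, before any bond has started to change, the atoms stand as the left side of this reaction draws them: `C[Si](C)(C)[C:11]1=[CH:10][CH2:4][CH:8]=[CH:9][CH2:1]1>>C[Si](C)(C)[c:11]1[cH:10][cH:4][cH:8][cH:9][cH:1]1.[H][H]`. The step drawn here, read from left to right, is a loss of dihydrogen from a cyclohexa-1,4-diene to an arene.

The reactant is a six-membered carbon ring with two carbon-carbon double bonds and one trimethylsilyl group. Read round the ring from the substituted carbon, the atoms run C11, C10, C4, C8, C9, C1, and C1 is bonded back to C11. C11 carries the silicon atom of the trimethylsilyl group and is doubly bonded to C10. C8 and C9 are joined by the other double bond. The two remaining ring positions, C4 and C1, are the methylene carbons, and two ring atoms lie between them on either way round. C4 bears H4 and another hydrogen; C1 bears H1 and another hydrogen. Each methylene carbon has a doubly bonded carbon on both sides: C4 lies between C10 and C8, and C1 lies between C9 and C11. The substituent tells the two apart. C1 is bonded directly to C11, the carbon that bears the trimethylsilyl group, whereas C10 stands between C4 and C11. C10, C8 and C9 each bear one hydrogen, and no other group stands on the ring.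

The products are two molecules: the arene trimethylsilylbenzene, `C[Si](C)(C)[c:11]1[cH:10][cH:4][cH:8][cH:9][cH:1]1`, and dihydrogen, `[H][H]`. Three bonds to hydrogen are at stake in this one step, and of these two break and one forms. The H4-C4 bond breaks, the C1-H1 bond breaks, and the new bond H4-H1 forms, so that one hydrogen from each methylene carbon leaves in the same molecule. The ring keeps its six carbons, and the trimethylsilyl group stays on C11. Within the ring, C4-C10, C4-C8, C11-C1 and C1-C9 gain double-bond character, while C10-C11 and C9-C8, the two double bonds of the reactant, lose some of theirs.

Energies are electronic, at B3LYP-D3(BJ)/def2-SVP in the gas phase, counted from the minimum at the reactant end of the path; how far a bond has come means the share made of its change in Wiberg bond order between the path's two ends. 44.7 kcal/mol is the barrier, -2.9 kcal/mol the reaction energy. The saddle point in numbers: H4-H1 1.03 Å (bond order 0.43), H4-C4 1.50 Å (bond order 0.45) and C1-H1 1.50 Å (bond order 0.46). At the saddle point the three forming and breaking bonds have come 48% of their way on the mean; its class, 45 steps computed alike, has a median of 47%, with eight of ten from 46% to 48%: this step lies at the upper edge of that span. Up to a reaction energy of -3.4 kcal/mol, their median, these steps make up the more downhill half, with saddle points at a median of 46%; the other half at 48%: in this class the bonds have come less far at the saddle points of the more downhill steps; this step is of the less downhill half. Its class beside two others computed alike, in the order of their median reaction energies; each gives that median and the median of how far the bonds have come at the saddle points: 1,461 steps of the kind a 1,3-dipolar cycloaddition of a nitrile oxide to an alkene: -34.6 kcal/mol, 26%; 54 steps of the kind a ring closure of an alpha-diazoimine to a 1,2,3-triazole: -22.4 kcal/mol, 20%; this step's own class, 45 steps: -3.4 kcal/mol, 47%. At the more reliable ωB97M-V/def2-TZVP the median reaction energy for the 1,3-dipolar cycloaddition of a nitrile oxide to an alkene would be about -45 kcal/mol in place of -34.6 kcal/mol.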